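The question: what happens in the step `C[C@@H:5]1[CH:6]=[C:3](C(F)(F)F)[CH2:7][C:8](=O)[O:9]1>>C/[CH:5]=[CH:6]/[C:3](C(F)(F)F)=[CH2:7].O=[C:8]=[O:9]`, and how high is its barrier?

The answer starts at the ring of the lactone `C[C@@H:5]1[CH:6]=[C:3](C(F)(F)F)[CH2:7][C:8](=O)[O:9]1`, which holds six atoms: C5, C6, C3, C7, C8 and O9. C5 carries a methyl group and a hydrogen, is a stereocentre and is bonded to the ring oxygen O9. C8 is the carbonyl carbon of the ester group, bonded to O9, to its carbonyl oxygen and to the methylene carbon C7. C3 bears the trifluoromethyl group and shares the one ring double bond with C6. Each end of that double bond has one saturated ring atom beside it, C5 next to C6 and C7 next to C3, and the bonds from those atoms to the ester group are the ones missing on the product side.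

C7-C8 breaks and C5-O9 breaks, and no bond forms between atoms that were apart, so the ring opens and one molecule becomes two. C8 leaves with both its oxygens as `O=[C:8]=[O:9]`, and O9-C8 rises to a double bond. The four carbons C5, C6, C3 and C7 remain as a chain, the diene `[CH2:7]=[C:3](/[CH:6]=[CH:5]/C)C(F)(F)F`: C6-C5 and C7-C3 each rise to a double bond and C3-C6 drops to a single bond. No hydrogen changes its place: C7 ends as a methylene end, and C5 and C6 each keep their hydrogen. The trifluoromethyl group stays on C3, now an inner carbon of the diene, and the methyl group stays on C5, which stops being a stereocentre; the new double bond at C5 is drawn trans. What remains is the height of the barrier for this step.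

Each number in a solvent rests on single points at the gas-phase geometries, in electronic energy at B3LYP-D3(BJ)/def2-SVP, and is set against the gas phase; the barrier is counted from the minimum at the reactant end of the path; up to 0.5 kcal/mol counts as about the same. The calculation gives the step a barrier of 38.8 kcal/mol in the gas phase. Acetonitrile lowers the barrier by 1.9 kcal/mol in the conductor-like model and lowers it by 1.5 kcal/mol in SMD. Toluene lowers the barrier by 0.9 kcal/mol in the conductor-like model and lowers it by 0.4 kcal/mol in SMD: the second counts as about the same as in the gas phase. In the conductor-like model the barrier comes out 1.0 kcal/mol lower in acetonitrile than in toluene. Charges are IAO charges. The labelled atoms are C3, C5, C6, C7, C8 and O9, the ring atoms of the lactone as drawn: at them C7-C8 and C5-O9 break, C7-C3, C6-C5 and O9-C8 rise to double bonds, and C3-C6 drops to a single bond. The labelled atoms bear 0.14 e more charge, whatever its sign, at the transition state than at the reactant end of the path. Of every 100 steps computed alike whose labelled atoms bear over 0.10 e more charge, signs aside, at the transition state, acetonitrile in the conductor-like model lowers the barrier in 64, leaves it about the same in 20 and raises it in 16: this step is one of the 64 with the lower barrier; in SMD acetonitrile lowers this step's barrier.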